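What sits on the reacting atoms? Drawn for the acetoxy member, the reaction is `CC(=O)O/[CH:1]=[CH:4]/[CH:6]=[CH:2]/C.C[C:8]#[C:3]C#N>>CC(=O)O[C@H:1]1[CH:4]=[CH:6][C@@H:2](C)[C:8](C)=[C:3]1C#N`; for the methoxy member it is `CO/[CH:1]=[CH:4]/[CH:6]=[CH:2]/C.C[C:8]#[C:3]C#N>>CO[C@H:1]1[CH:4]=[CH:6][C@@H:2](C)[C:8](C)=[C:3]1C#N`. C1 and C2 are the two ends of the diene: C1 carries an oxygen, and C2 carries a methyl group. On the alkyne, C3 carries the cyano group and C8 a methyl group. C2-C8 and C1-C3 form, and a ring of six carbons closes. The one change is the group on C1, an atom that gains a bond: methoxy in one member, acetoxy in the other.

From these structures one would expect the group on C1 to act through its oxygen lone pair. The forecaster reasoned that the methoxy oxygen would offer that lone pair to the diene in full. The forecaster reasoned that the acetoxy oxygen would lose much of it to the ester carbonyl. A stronger donor should raise the highest filled orbital of the diene and should shrink its gap to the empty orbital of the alkyne. The forecaster concluded that the methoxy member would have the lower barrier, and it guessed the size of the gap.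

What follows is electronic energy at ωB97M-V/def2-TZVP on geometries from B3LYP-D3(BJ)/def2-SVP in the gas phase, with each barrier counted from the separated molecules, wherever nothing else is named. The blind forecast that the methoxy member would have the lower barrier does not hold: the barrier in electronic energy above the separated molecules at ωB97M-V/def2-TZVP//B3LYP-D3(BJ)/def2-SVP in the gas phase for the acetoxy member, 20.2 kcal/mol, is lower than that for the methoxy member, 21.9 kcal/mol. On the size: the blind forecast of 3.0 kcal/mol for the gap by which the methoxy member would lie below the other, both barriers taken in electronic energy above the separated molecules at ωB97M-V/def2-TZVP//B3LYP-D3(BJ)/def2-SVP in the gas phase, came out 4.7 kcal/mol too large. What, then, separates the two barriers? The barrier in electronic energy above the separated molecules at ωB97M-V/def2-TZVP//B3LYP-D3(BJ)/def2-SVP in the gas phase of the acetoxy member lies 1.7 kcal/mol below that of the methoxy member.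

What do the structures at the saddle point look like? The group stands on C1. The bond to ask about now is C1-C3, which closes on that carbon. How long is it in each member? C1-C3 at the transition state of the acetoxy member, 2.45 Å, is shorter than that bond at the transition state of the methoxy member, 2.49 Å. And C2-C8, at the methyl end of the diene? C2-C8 at the transition state of the methoxy member, 2.15 Å, is shorter than that bond at the transition state of the acetoxy member, 2.19 Å. Within one structure, how do the two new bonds compare? C2-C8 at the transition state of the acetoxy member, 2.19 Å, is shorter than C1-C3, 2.45 Å, and C2-C8 at the transition state of the methoxy member, 2.15 Å, is shorter than C1-C3, 2.49 Å.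

Lengths alone leave progress undefined, and a definition is needed: by bond order is meant the Wiberg bond order in the IAO basis, at B3LYP-D3(BJ)/def2-SVP. At the transition state of the methoxy member, C2-C8 is further along than C1-C3. How do the two members compare on this measure? The two members are about the same in the share of its change in bond order that C2-C8 has made and the share of its change in bond order that C1-C3 has made, all at the transition state. And where on the path does the saddle point sit? The transition state is early in both members.

Where does the step end? The reaction energy in electronic energy between the separate, relaxed molecules of the two sides at ωB97M-V/def2-TZVP//B3LYP-D3(BJ)/def2-SVP in the gas phase for the acetoxy member, -61.2 kcal/mol, is lower than that for the methoxy member, -57.3 kcal/mol. One check remains: what do the energies from the geometry method give? The barrier in electronic energy above the separated molecules at B3LYP-D3(BJ)/def2-SVP in the gas phase for the acetoxy member, 13.7 kcal/mol, is lower than that for the methoxy member, 15.4 kcal/mol.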